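Question: of what do the two sides of this step consist, and which bonds between which atoms separate them, given `COc1cccc([C:8]2=[C:4](C(F)(F)F)[CH2:3][N:1]=[N:5][CH2:9]2)c1>>COc1cccc([C:8]([C:4](C(F)(F)F)=[CH2:3])=[CH2:9])c1.[N:1]#[N:5]`?

On the reactant side stands one molecule, `COc1cccc([C:8]2=[C:4](C(F)(F)F)[CH2:3][N:1]=[N:5][CH2:9]2)c1`, a six-membered ring: C4 bears a trifluoromethyl group and lies next to C3, while C8 bears an aryl ring with a methoxy group meta to the point of attachment and lies next to C9. The product side holds two molecules, the diene `C=C(C(=C)C(F)(F)F)c1cccc(OC)c1` and dinitrogen `N#N`. The step drawn here, read from left to right, is a retro-Diels-Alder loss of dinitrogen from a 3,6-dihydropyridazine to a diene.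

Both C3 and C9 are methylene carbons of the ring; C3 is bonded to N1 and C9 to N5, and a double bond joins N1 to N5. A further double bond joins C4 to C8 on the reactant side. Neither side carries a formal charge. Two bonds break, C3-N1 and C9-N5, and with them the six-membered ring opens in two places. C3-C4 rises to a double bond with C3 as a methylene end. C8-C9 rises to a double bond with C9 as a methylene end. C4-C8 drops to a single bond, which links the two new double bonds of the diene. N5-N1 rises to a triple bond, and the two nitrogens, bonded to no carbon, form the separate molecule of dinitrogen. The four former ring carbons make up the open chain of the diene, in the order C3, C4, C8, C9.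

Energies, geometries and harmonic frequencies alike come from B3LYP-D3(BJ)/def2-SVP, gas phase; in this class one molecule becomes two; both reaction energies are taken between the separate, relaxed molecules of the two sides, the reactant side's energy being taken off the product side's; 298.15 K, every species an ideal gas at 1 atm. The electronic reaction energy of this step, -28.7 kcal/mol, becomes -44.0 kcal/mol in free energy: the correction amounts to -15.3 kcal/mol. The entropy term alone comes to -12.8 kcal/mol: two molecules move and turn freely where one did, and what was vibration is now free motion; the remaining -2.5 kcal/mol of the correction comes from zero-point energy and thermal enthalpy. Whatever the class, over 8,144 computed steps in which one molecule becomes two, the largest with 24 non-hydrogen atoms, -15.1 kcal/mol is the median correction, and from -17.1 kcal/mol to -13.3 kcal/mol lie four in five; for a similar step of a class not counted here: take 15.1 kcal/mol off its electronic reaction energy; margin 2.0 kcal/mol. The margin is too narrow for some kinds of splitting, though, which take off about 18 kcal/mol. In this one class 345 steps are counted: median correction -14.8 kcal/mol, four fifths of them between -15.4 kcal/mol and -14.1 kcal/mol; this step lies inside that range. The class's rule gives a further step's reaction energy in free energy as its electronic reaction energy less 14.8 kcal/mol, give or take 0.7 kcal/mol, that range's farthest reach from its median; it is the correction's spread that the margin measures: how accurate the reaction energy is at this level is another matter. Worked on this step, the rule by the count of molecules gives -43.8 kcal/mol; computed: -44.0 kcal/mol; 0.2 kcal/mol apart, inside the count's margin of 2.0 kcal/mol. The class's rule, worked likewise: -28.7 kcal/mol less 14.8 kcal/mol gives -43.5 kcal/mol, 0.5 kcal/mol from the computed -44.0 kcal/mol, inside the class's margin of 0.7 kcal/mol; here the coarser rule comes nearer. With the geometries unchanged, a better level, ωB97M-V/def2-TZVP, gives this step an electronic reaction energy of -35.5 kcal/mol.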